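Question: for the rearrangement `[H]/[N:3]=[C:7](/N)C[C:2](=O)[O:6]C>>C[O:6][NH:3][C@@:7]1(N)C[C:2]1=O`, where does the transition state lie on the path, how high is it, and in what manner do the three bonds change?

Start with the groups around the reacting atoms in `[H]/[N:3]=[C:7](/N)C[C:2](=O)[O:6]C`. C2 is the carbon of a methyl ester: it carries a doubly bonded oxygen, the methoxy oxygen O6 and a methylene group. That methylene group links C2 to C7. C7 carries an amino group and is doubly bonded to N3, which bears one hydrogen. In the product `C[O:6][NH:3][C@@:7]1(N)C[C:2]1=O`, C2, the methylene carbon and C7 make up a three-membered ring, C2 keeps its doubly bonded oxygen, and the methoxy group sits on N3. So C2-C7 forms, O6-N3 forms, C2-O6 breaks, and C7-N3 drops to a single bond. The four reacting atoms C2, O6, N3 and C7 form a ring of four atoms at the transition state.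

What would one expect from the structures alone? The forecaster reasoned that nothing in the reactant would help the methoxy group on its way from carbon to nitrogen. It thought that the nitrogen would be a poor partner for an ester oxygen, and that the small ring and the new nitrogen-oxygen bond would make the product costly. The amino group and the ketone were thought to offer some help, which the forecaster judged too weak to offset these penalties. A very large barrier was therefore expected. On the sequence, the forecaster held that the arrival of O6 at N3 and its departure from C2 would be one event at oxygen. It reasoned that ring closure should need N3 to have pyramidalised, which would come only once O6 had begun to move. The forecaster concluded that the nitrogen-oxygen bond would form ahead of the ring bond and that the path would run in two stages through one transition state. The forecaster argued that the product should lie high in energy, so that the transition state should look like it and come late.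

Now the conventions: barriers are counted from the minimum at the reactant end of the path; unless something else is named they are given in electronic energy, in the gas phase, at B3LYP-D3(BJ)/def2-SVP; charges are IAO charges and bond orders are Wiberg bond orders in the IAO basis.

Follow the path from the reactant end and look at the four-membered ring at the top of the climb. The calculation finds that at 63% of the stretch of the path in which the bonds change the electronic energy at B3LYP-D3(BJ)/def2-SVP in the gas phase is 126.8 kcal/mol above the minimum at the reactant end of the path, with C2-C7 at 1.67 Å (bond order 0.58), O6-N3 at 1.79 Å (0.58), C2-O6 at 1.89 Å (0.41). As to its place, the transition state comes at 63% of the stretch of the path in which the bonds change. On that point, the blind forecast that the transition state would be late holds: judged by how far the bond changes have come, the transition state is late.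

How high is this? The calculation gives a 126.8 kcal/mol barrier in electronic energy above the minimum at the reactant end of the path at B3LYP-D3(BJ)/def2-SVP in the gas phase. Beside it stands a 131.6 kcal/mol barrier in electronic energy above the minimum at the reactant end of the path at ωB97M-V/def2-TZVP//B3LYP-D3(BJ)/def2-SVP in the gas phase. On the height, the blind forecast of 75.0 kcal/mol for the barrier in electronic energy above the minimum at the reactant end of the path at B3LYP-D3(BJ)/def2-SVP in the gas phase came out 51.8 kcal/mol too low.

How do the three bonds compare at the top? According to the calculation, C2-C7, O6-N3 and C2-O6 are about equally far along at the transition state. On the sequence, the blind forecast that O6-N3 would change before C2-C7 along the path stays open: the calculation does not settle it. On the manner of the path, the forecast that the path would run in two stages does not hold: the path runs in one stage.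

Next look at the product side, where the three-membered ring and the methoxy group on nitrogen should be recognisable. There the calculation finds that at 96% of the stretch of the path in which the bonds change the electronic energy at B3LYP-D3(BJ)/def2-SVP in the gas phase is 109.5 kcal/mol above the minimum at the reactant end of the path, with C2-C7 at 1.49 Å (bond order 0.88), O6-N3 at 1.49 Å (0.93), C2-O6 at 2.10 Å (0.14).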